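Bonds to make and break, by label, in this step: `CC[N:7]=[N+:3]=[N-:1].COC(=O)C[C:8]#[C:9]C>>CC[n:7]1[n:3][n:1][c:9](C)[c:8]1CC(=O)OC`. The step drawn here, read from left to right, is a 1,3-dipolar cycloaddition of an azide to an alkyne. Two bonds form, N7-C8 and N1-C9, and no bond breaks as drawn. The first molecule is ethyl azide, a chain of three nitrogens with the ethyl group on N7, a formal plus charge on the middle atom N3 and a formal minus charge on the end atom N1. N7-N3 and N3-N1 are both drawn double there. The second molecule is an alkyne with C8 and C9 as its triple-bonded carbons, neither of them bearing hydrogen. C9 carries a methyl group. C8 carries a methylene that links it to the carbonyl carbon of a methyl ester. The product is a neutral triazole, a five-membered ring of N7, N3, N1, C9 and C8, and C8-C9, triple in the alkyne, is now a ring bond. In the ring the ethyl-bearing nitrogen stands beside the carbon with the ester arm, and the end nitrogen of the azide stands beside the methyl-bearing carbon. One level serves throughout, B3LYP-D3(BJ)/def2-SVP, and the energies are electronic; no structure was relaxed in a solvent model: each such model acts on the gas-phase geometries as they are; as its zero a barrier has the separated molecules. This step has a barrier of 12.5 kcal/mol in the gas phase and one of 16.1 kcal/mol in a conductor-like polarizable continuum model of acetonitrile, a shift of +3.6 kcal/mol with the change of medium. With 486 steps of this class counted, the barrier shifts by a median of +2.0 kcal/mol, in eight of ten steps by +1.0 kcal/mol to +3.1 kcal/mol; this step is one of the counted; it lies above that span. With a further step of the class in view, add 2.0 kcal/mol to the value in the gas phase, and the result estimates that step's barrier in the conductor-like model of acetonitrile; that estimate has a margin of 1.1 kcal/mol, the span's greatest distance from the median; no error of a continuum model is in that margin, only the spread of the shift; at 1.1 kcal/mol the margin is over half of the median's 2.0 kcal/mol: the rule says which way the barrier shifts rather than how far. On the present step 12.5 kcal/mol plus 2.0 kcal/mol comes out at 14.5 kcal/mol; the calculation in the conductor-like model of acetonitrile gives 16.1 kcal/mol, and that leaves 1.6 kcal/mol, outside the margin; had nothing been added, 3.6 kcal/mol would lie between the two.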